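Let us begin with what the forecaster had on the board: the structures, the bond that changes, the level, the medium and the question asked. It had no number from the calculation. We put the same drawing up here: `C[C@:2](c1ccco1)([C:3](=[O:4])[O-:1])[N+:6](=O)[O-]>>C[C:2](c1ccco1)=[N+:6]([O-])[O-].[C:3](=[O:4])=[O:1]`

The step drawn here, read from left to right, is a loss of carbon dioxide from a nitroacetate anion.

Let us read the drawing slowly. C2 carries four groups: a methyl group, a five-membered furan ring, the nitro group through N6, and the carboxylate carbon C3. C3 bears O1, drawn with the negative charge, and O4. C3-C2 breaks. O1-C3 rises to a double bond, and C2-N6 rises to a double bond too. On the right, C2 has three neighbours, and N6 is drawn positive between two negative oxygens.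

The forecaster reasoned that the electron pair left behind on C2 would flow straight into the nitro group. It thought the furan ring would spread the charge further. The forecaster argued that C2 would gain from flattening toward trigonal. It assumed that the continuum would stabilise the reactant and the transition state comparably, and that solvation should add little to the barrier. The forecaster judged that breaking a carbon-carbon single bond would still be costly, and that the carboxylate would give up its own stabilisation on the way to carbon dioxide. The forecaster concluded with a single figure for the barrier after weighing these pulls. It also expected a definite stretched length for C3-C2 at the transition state. The forecaster pictured a nearly linear carboxylate and a largely developed nitro end at that point, and it judged the transition state central.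

Now we turn to the calculation, and we fix our terms before any energy goes on the board. Unless something else is named, an energy here is an electronic energy at ωB97M-V/def2-TZVP on geometries from B3LYP-D3(BJ)/ma-def2-SVP (with p functions on hydrogen) in a conductor-like polarizable continuum model of water and a barrier is counted from the reactant at its lowest located minimum; the geometries were optimised in that medium too.

What separates the two ends of the step? The calculation gives an 8.1 kcal/mol reaction energy at ωB97M-V/def2-TZVP//B3LYP-D3(BJ)/ma-def2-SVP (with p functions on hydrogen) in a conductor-like polarizable continuum model of water, in electronic energy, between the separate, relaxed molecules of the two sides.

And how high is the pass between them? The climb comes out as a 15.4 kcal/mol barrier at ωB97M-V/def2-TZVP//B3LYP-D3(BJ)/ma-def2-SVP (with p functions on hydrogen) in a conductor-like polarizable continuum model of water, in electronic energy, above the reactant at its lowest located minimum. The blind forecast of 21.0 kcal/mol for the barrier in electronic energy above the reactant at its lowest located minimum at ωB97M-V/def2-TZVP//B3LYP-D3(BJ)/ma-def2-SVP (with p functions on hydrogen) in a conductor-like polarizable continuum model of water turned out 5.6 kcal/mol too high.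

Let us look now at the bond that breaks, and at how far it has stretched on the way up. The optimised structures have a C3-C2 distance of 1.60 Å at the reactant end of the path and a C3-C2 distance of 2.12 Å at the transition state. The forecast of 2.15 Å for C3-C2 turned out 0.03 Å too long, which counts as a hit.

Next we want bond orders and charges on the board. The bond orders are of Wiberg's kind, in the IAO basis and the charges are IAO charges, at B3LYP-D3(BJ)/ma-def2-SVP (with p functions on hydrogen).

Take the two carbons of the breaking bond, one at a time. The calculation sets a charge of 0.01 e on C2 at the reactant end of the path beside a charge of -0.06 e on C2 at the transition state. Its partner has a charge of 0.52 e on C3 at the reactant end of the path beside a charge of 0.59 e on C3 at the transition state.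

How far have the bonds come at the top of the climb? The breaking bond stands at a C3-C2 bond order of 0.32, and C3-C2 has covered 61% of the way to its product bond order. The bonds around it show an O1-C3 bond order of 1.74, a C2-N6 bond order of 1.12 and a C3-O4 bond order of 1.73.

On the look of the transition state, the blind forecast that the transition state would be central does not hold: this is a late transition state.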